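`O=[c:9]1[o:1][c:6](-c2ccc(-c3cc(F)cc(F)c3)s2)[n:3][s:4]1`

The bonds at stake are C6-O1 and S4-C9, both in the ring on the left of this reaction: `O=[c:9]1[o:1][c:6](-c2ccc(-c3cc(F)cc(F)c3)s2)[n:3][s:4]1>>O=[C:9]=[O:1].Fc1cc(F)cc(-c2ccc([C:6]#[N+:3][S-:4])s2)c1`. As drawn, from left to right, this step is a loss of carbon dioxide from a 1,3,4-oxathiazol-2-one to a nitrile sulfide.

What is the reactant? Its core is a five-membered ring that runs O1, C6, N3, S4, C9 and back to O1. C9 stands between O1 and S4 and carries an exocyclic oxygen as a carbonyl group. C6 stands between O1 and N3, and as drawn it is double-bonded to N3.

What sits at the reacting atoms? C6 carries the one substituent of the ring, a thiophene joined through a carbon next to the thiophene's own sulfur. The carbon on the other side of that sulfur bears a phenyl ring with two fluorine atoms, each meta to the link. O1, N3 and S4 bear no substituent.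

Which bonds are lost? Two bonds break, C6-O1 and S4-C9, and the ring opens at these two places to give two molecules. No bond forms between atoms that were apart. The nitrogen-sulfur bond of the ring stays in place, and so does the link from C6 to the thiophene.

What is new in the products? C9-O1 rises to a double bond, so C9 now bears two double bonds to oxygen, as carbon dioxide. C6-N3 rises to a triple bond in the other molecule, which keeps the whole substituent. There N3 carries a formal positive charge, and S4, bonded to N3 alone, carries a formal negative charge.

Barriers from the reactant at its lowest located minimum, in electronic energy, in the gas phase, on geometries optimised at B3LYP-D3(BJ)/def2-SVP. This step's barrier is 34.3 kcal/mol at B3LYP/def2-SVP and 34.2 kcal/mol at B3LYP-D3(BJ)/def2-SVP: it moves by -0.1 kcal/mol. The class's own record, 170 steps computed alike: a median move of -0.2 kcal/mol, eight of ten from -0.4 kcal/mol to -0.1 kcal/mol: this step lies at the upper edge of that span. A small median move, -0.2 kcal/mol: what counts on a next step of this class computed alike is the allowance, 0.2 kcal/mol around the barrier at B3LYP/def2-SVP with the median added: it held in eight of ten or more of these steps. For this step the sum is 34.1 kcal/mol and the barrier at B3LYP-D3(BJ)/def2-SVP 34.2 kcal/mol: 0.1 kcal/mol apart, within the allowance; without the median added the miss is 0.1 kcal/mol; this step is itself among the 170 steps counted. This step's barrier is better taken from ωB97M-V/def2-TZVP, which on the same geometries gives 42.6 kcal/mol.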